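The reactants are drawn as `[CH2:9]=[C:1](OC)[O:7][CH2:3]/[CH:2]=[CH:6]/NC(C)=O`, the acetamido member, and `[CH2:9]=[C:1](OC)[O:7][CH2:3]/[CH:2]=[CH:6]/C1OCCO1`, the dioxolanyl member. In each, C1 carries a methoxy group, O7 and the methylene end C9. O7 is bonded to C3, C3 to C2, and C2 is double-bonded to C6. The one group that differs stands on C6: an acetamido group bound through its nitrogen, or a dioxolanyl ring bound through the carbon between its oxygens.

Which bonds change? C9-C6 forms and O7-C3 breaks. C1-O7 rises to a double bond, C3-C2 rises to a double bond, C9-C1 drops to a single bond and C2-C6 drops to a single bond. The varied group therefore sits directly on an atom that gains a bond.

What should that group do to the barrier? The forecaster reasoned that the C3-C2-C6 fragment would carry some positive character at the transition state. It reasoned that a group on C6 able to donate electron density would stabilize that charge and lower the barrier. The forecaster judged the acetamido nitrogen to be such a donor. It expected the dioxolanyl group to give no such help. The forecaster also expected the shape of the two groups in the boat to point the same way, as a second effect. It concluded that the acetamido member would have the lower barrier, by a definite gap.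

Unless something else is named, an energy here is an electronic energy at ωB97M-V/def2-TZVP on geometries from B3LYP-D3(BJ)/def2-SVP in the gas phase, and a barrier is counted from the reactant at its lowest located minimum. Between the two members, the blind forecast that the acetamido member would have the lower barrier holds: the barrier in electronic energy above the reactant at its lowest located minimum at ωB97M-V/def2-TZVP//B3LYP-D3(BJ)/def2-SVP in the gas phase for the 1,3-dioxolan-2-yl member, 26.5 kcal/mol, is higher than that for the acetamido member, 25.2 kcal/mol. The blind forecast of 3.0 kcal/mol for the gap by which the acetamido member would lie below the other, both barriers taken in electronic energy above the reactant at its lowest located minimum at ωB97M-V/def2-TZVP//B3LYP-D3(BJ)/def2-SVP in the gas phase, came out 1.7 kcal/mol too large, which counts as a hit. The barrier in electronic energy above the reactant at its lowest located minimum at ωB97M-V/def2-TZVP//B3LYP-D3(BJ)/def2-SVP in the gas phase of the acetamido member lies 1.3 kcal/mol below that of the 1,3-dioxolan-2-yl member.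

What does each transition state look like? In each member the six reacting atoms form a ring in the shape of a boat. The varied group stands on C6. The bond to ask about next is C9-C6, then O7-C3. The bond orders are of Wiberg's kind, in the IAO basis, at B3LYP-D3(BJ)/def2-SVP. The two members are about the same in the mean share of their change in bond order that the two forming and breaking bonds have made, the share of its change in bond order that C9-C6 has made and the share of its change in bond order that O7-C3 has made, all at the transition state. O7-C3 is further along than C9-C6 at the transition state of the acetamido member, and at the transition state of the 1,3-dioxolan-2-yl member, C9-C6 is less advanced than O7-C3.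

How evenly do the two bonds change? The synchronicity at the transition state of the 1,3-dioxolan-2-yl member, 0.63, is larger than that at the transition state of the acetamido member, 0.53. And where on the path does the saddle point stand? The transition state is early in both members.

Where does the step end? Each member ends as a methyl ester with a vinyl group on C6: `C=C[C@H](CC(=O)OC)NC(C)=O` and `C=C[C@@H](CC(=O)OC)C1OCCO1`. The reaction energy in electronic energy between the separate, relaxed molecules of the two sides at ωB97M-V/def2-TZVP//B3LYP-D3(BJ)/def2-SVP in the gas phase for the 1,3-dioxolan-2-yl member, -37.7 kcal/mol, is lower than that for the acetamido member, -33.8 kcal/mol.

The barriers can also be read at the level of the geometries. The barrier in electronic energy above the reactant at its lowest located minimum at B3LYP-D3(BJ)/def2-SVP in the gas phase for the 1,3-dioxolan-2-yl member, 19.8 kcal/mol, and that for the acetamido member, 20.0 kcal/mol, are about the same.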